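The forecaster could see the structures and the list of bonds that change. It could see no number of the calculation. I start from the same place. Here is the step: `C[C@:3]1([CH:4]=O)[NH:1][CH2:7]1>>C[C:3]([NH:1][CH+:4][O-])=[CH2:7]`.

I read the left side first. C3, N1 and C7 make a three-membered ring. C3 also carries a methyl group and the formyl carbon C4. N1 holds a hydrogen. On the right side the ring is gone. N1-C4 forms. C7-N1 breaks. C3-C4 breaks. C3-C7 rises to a double bond, and the bond from C4 to its oxygen drops to a single bond as drawn. So one bond forms and two break. C4 now sits on N1 and keeps its oxygen, drawn with a positive charge on C4 and a negative charge on the oxygen.

Now I follow the forecaster. It reasoned that two sigma bonds would break and one would form in a single event. It expected that event to be costly with no catalyst to assist. It argued that no polar medium would help the charge separation either. It guessed a figure for the barrier from that cost.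

Next I take its lengths. The forecaster pictured C7-N1 at the transition state as well on the way to cleavage. It expected the new bond N1-C4 to be still somewhat long. It thought the formyl carbon should sit roughly midway between its old and new partners. It guessed a distance for each of the two bonds.

Then I take the position of the transition state. The forecaster judged that bond breaking and bond making would be comparably advanced. It argued that the strong release of energy would pull the structure toward the reactant. It argued that the costly climb would push the structure toward the product. It concluded that the transition state would be central.

I fix all of that and turn to the calculation. My first check is the saddle point itself. It has a single imaginary frequency of 856i cm-1.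

I test the ring bond now. The path opens with C7-N1 at 1.45 Å at the reactant end of the path. The saddle point has C7-N1 at 2.15 Å at the transition state. The forecast of 2.05 Å for C7-N1 was 0.10 Å too short, which counts as a hit.

Where does the new bond stand? The path ends with N1-C4 at 1.37 Å at the product end of the path. The saddle point has N1-C4 at 1.71 Å at the transition state. On this distance, the forecast of 1.95 Å for N1-C4 was 0.24 Å too long.

The third bond is the one to the formyl carbon. The path opens with C3-C4 at 1.50 Å at the reactant end of the path, and the saddle point has C3-C4 at 1.55 Å at the transition state.

Lengths stop there. I want bond orders now. By bond order is meant the Wiberg bond order in the IAO basis, by charge the IAO charge, at B3LYP-D3(BJ)/def2-SVP. The saddle point has N1-C4 with a bond order of 0.60 at the transition state, C7-N1 with a bond order of 0.48 and C3-C4 with a bond order of 0.81. Beside them stands C3-C7 with a bond order of 1.30.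

How far has each bond come? N1-C4 has made 49% of its change in bond order. C7-N1 has made 56% of its change in bond order. C3-C4 has made 18% of its change in bond order. On average the three forming and breaking bonds stand at 41% of their change in bond order. As for the position along the path, the blind forecast that the transition state would be central holds: this is a central transition state.

One question remains, and it is the height of the climb. The level is ωB97M-V/def2-TZVP//B3LYP-D3(BJ)/def2-SVP in the gas phase and the energies are given in electronic energy, unless something else is named; a barrier is counted from the minimum at the reactant end of the path. The step as a whole comes with a reaction energy in electronic energy between the minima at the two ends of the path at ωB97M-V/def2-TZVP//B3LYP-D3(BJ)/def2-SVP in the gas phase that comes to -23.5 kcal/mol. Now the climb itself. Keeping the structures of the saddle point and of the minima on both sides as B3LYP-D3(BJ)/def2-SVP gave them, the barrier in electronic energy above the minimum at the reactant end of the path in the gas phase is 75.3 kcal/mol at B3LYP-D3(BJ)/def2-SVP, 79.5 kcal/mol at M06-2X/def2-TZVP and 77.3 kcal/mol at ωB97M-V/def2-TZVP. The blind forecast of 52.0 kcal/mol for the barrier in electronic energy above the minimum at the reactant end of the path at ωB97M-V/def2-TZVP//B3LYP-D3(BJ)/def2-SVP in the gas phase was 25.3 kcal/mol too low.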